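I look at the bonds to make and break in `CC(=O)N[c:7]1[cH:11][cH:5][c:12]([O:4][CH2:10][CH:8]=[CH2:6])[cH:3][cH:2]1>>CC(=O)N[C:7]1=[CH:11][C@@H:5]([CH2:6][CH:8]=[CH2:10])[C:12](=[O:4])[CH:3]=[CH:2]1`. C5-C6 has to form. O4-C10 has to break.

Now I read the reactant. A six-membered carbon ring holds C7, C11, C5, C12, C3 and C2. C7 carries the acetylamino group. C12 carries O4, and O4 carries the allyl chain, which runs from C10 through C8 to C6. C5 stands next to C12. So the new bond joins the chain end C6 to the ring carbon C5.

Now the product. C5 keeps its hydrogen and holds the allyl chain through C6. C12-O4 rises to a double bond. C10-C8 rises to a double bond, and C8-C6 drops to a single bond. In the ring, C11-C7 and C2-C3 rise to double bonds, while C5-C11, C5-C12, C12-C3 and C2-C7 drop to single bonds.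

As drawn, from left to right, this step is a Claisen-type [3,3]-sigmatropic rearrangement of an allyl vinyl or allyl aryl ether, sulfide or amine.

I have the step. Now I need its height. The saddle point and the minima on both sides were optimised at B3LYP-D3(BJ)/def2-SVP. At the saddle point, six atoms form a ring, and its shape is a chair. I take two further levels as single points on those structures: B3LYP/6-31G(d), then PBE0-D3(BJ)/def2-TZVP. What does each of them do to the barrier? In which direction, and by how much? And what are the barriers themselves?

I fix the convention before I touch an energy. What follows is electronic energy at B3LYP-D3(BJ)/def2-SVP in the gas phase, with each barrier counted from the reactant at its lowest located minimum, wherever nothing else is named.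

I start with the shifts, in the order I just chose. Set against B3LYP-D3(BJ)/def2-SVP, B3LYP/6-31G(d)//B3LYP-D3(BJ)/def2-SVP raises the barrier, counted from the reactant at its lowest located minimum, by 1.3 kcal/mol; both barriers are in electronic energy in the gas phase. I move on to the second level. Set against B3LYP-D3(BJ)/def2-SVP, PBE0-D3(BJ)/def2-TZVP//B3LYP-D3(BJ)/def2-SVP raises the barrier, counted from the reactant at its lowest located minimum, by 1.2 kcal/mol; both barriers are in electronic energy in the gas phase.

Now the barriers themselves. For this saddle point, one set of structures, the saddle point and the minima on both sides as optimised at B3LYP-D3(BJ)/def2-SVP, gives a barrier in electronic energy above the reactant at its lowest located minimum in the gas phase of 33.7 kcal/mol at B3LYP-D3(BJ)/def2-SVP, 35.0 kcal/mol at B3LYP/6-31G(d) and 34.9 kcal/mol at PBE0-D3(BJ)/def2-TZVP.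

That leaves the two ends of the path, reactant and product, taken in the same order of levels. I begin at the level of the geometry, with an 11.0 kcal/mol reaction energy between the reactant and the product, each at its lowest located minimum, in electronic energy at B3LYP-D3(BJ)/def2-SVP in the gas phase. Next I write down a 10.5 kcal/mol reaction energy between the reactant and the product, each at its lowest located minimum, in electronic energy at B3LYP/6-31G(d)//B3LYP-D3(BJ)/def2-SVP in the gas phase. My last entry is a 10.2 kcal/mol reaction energy between the reactant and the product, each at its lowest located minimum, in electronic energy at PBE0-D3(BJ)/def2-TZVP//B3LYP-D3(BJ)/def2-SVP in the gas phase.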